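`Brc1ccc(/[CH:6]=[S+:3]/[O-:2])cc1.C[C:1]#[C:9]Br`

The bonds to be made are C6-C1 and O2-C9, in the reaction `Brc1ccc(/[CH:6]=[S+:3]/[O-:2])cc1.C[C:1]#[C:9]Br>>C[C:1]1=[C:9](Br)[O:2][S:3][C@@H:6]1c1ccc(Br)cc1`. As drawn, from left to right, this step is a 1,3-dipolar cycloaddition of a sulfine (a thiocarbonyl oxide) to an alkyne. The reactant on the left is a sulfine: C6 carries a hydrogen and the bromophenyl ring and is drawn double-bonded to S3, S3 carries the formal positive charge, and O2, bonded to S3, carries the formal negative charge. In the alkyne, C1 carries the methyl group, C9 carries the bromine, and the two are joined by a triple bond. Of the bonds already present, C6-S3 drops to a single bond. C1-C9 is drawn triple on the left and double on the right. O2 stays bonded to S3 in the drawing, and the formal charges on these two atoms are gone from the right-hand side. The new bonds join C6 to C1 and O2 to C9, so a ring closes through C1, C9, O2, S3 and C6. The product as drawn is a five-membered ring with one oxygen and one sulfur next to each other, and the methyl group, the bromine and the bromophenyl ring stay in place as substituents on its carbons. What stays open is where the transition state lies and how high its barrier is.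

What follows is electronic energy at B3LYP-D3(BJ)/def2-SVP in the gas phase wherever nothing else is named, with each barrier counted from the complex of the two partners. By bond order is meant the Wiberg bond order in the IAO basis, by charge the IAO charge. Along the path the bonds change in one stage. Where does the transition state lie on the path? The transition state comes at 38% of the stretch of the path in which the bonds change. The bonds to look at there are C6-C1 and O2-C9. In the calculation, at 38% of the stretch of the path in which the bonds change the electronic energy at B3LYP-D3(BJ)/def2-SVP in the gas phase is 18.7 kcal/mol above the complex of the two partners, with C6-C1 at 2.30 Å (bond order 0.29), O2-C9 at 2.13 Å (0.29). How high is the barrier? The calculation gives an 18.7 kcal/mol barrier in electronic energy above the complex of the two partners at B3LYP-D3(BJ)/def2-SVP in the gas phase. Beside it stands a 26.3 kcal/mol barrier in electronic energy above the complex of the two partners at ωB97M-V/def2-TZVP//B3LYP-D3(BJ)/def2-SVP in the gas phase. How far have the bond changes come at the transition state? Judged by how far the bond changes have come at the transition state, 28% on average (under 40% early, over 60% late), the transition state is early; the per cent of the stretch says where it lies on the way, which is another measure.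

C6-C1 and O2-C9 are again the bonds to look at. Here, at 76% of the stretch of the path in which the bonds change the electronic energy at B3LYP-D3(BJ)/def2-SVP in the gas phase is 9.3 kcal/mol below the complex of the two partners, with C6-C1 at 1.89 Å (bond order 0.77), O2-C9 at 1.65 Å (0.82). At 76% of that stretch the path is not yet at its end: the energy there lies 47.3 kcal/mol above the minimum at the product end of the path. The step comes to a -56.6 kcal/mol reaction energy in electronic energy between the minima at the two ends of the path at B3LYP-D3(BJ)/def2-SVP in the gas phase. The def2-SVP basis is too small for the bonds of oxidised sulfur. This step's reaction energy is better taken from ωB97M-V/def2-TZVP, which on the same geometries gives -49.9 kcal/mol.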